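`CC(=O)[C:4]1=[CH:3]CCCC1.FC(F)(F)[C:7](=[O:5])[O:8][OH:10]>>CC(=O)[C@:4]12CCCC[C@H:3]1[O:10]2.FC(F)(F)[C:7]([OH:5])=[O:8]`

`N#C[C:4]1=[CH:3]CCCC1.FC(F)(F)[C:7](=[O:5])[O:8][OH:10]>>N#C[C@:4]12CCCC[C@H:3]1[O:10]2.FC(F)(F)[C:7]([OH:5])=[O:8]`

The two reactions shown share their class: either one, taken from left to right as drawn, is an epoxidation of an alkene by a peracid (the Prilezhaev reaction).

The single change between the two structures is the group on C4: an acetyl group in the acetyl member, a cyano group in the cyano member. On the left-hand side of each reaction stand a cyclohexene that carries this group and a peracid that carries a trifluoromethyl group. In the ring, C4 is double-bonded to C3. In the peracid, C7 has a double bond to O5 and a single bond to O8, and the chain runs on through O10 to H10. On the right-hand side stand an epoxide fused to a six-membered ring, and trifluoroacetic acid. The epoxide oxygen is O10, bonded to both C3 and C4; in the acid, O5 carries the former H10, and O8 is the carbonyl oxygen on C7. Three bonds are new on the right-hand side: C4-O10, C3-O10 and H10-O5. Two are gone: O10-H10 and O10-O8. Of the bonds that remain, C4-C3 drops to a single bond, C7-O5 drops to a single bond, and O8-C7 rises to a double bond. On both sides the changed group stands directly on C4, one of the atoms whose bonds change, and so next to C3: on the left-hand side on a carbon of the double bond, on the right-hand side on a carbon of the epoxide ring. The atoms of the group itself take part in none of the bonds that change.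

A difference of 1.0 kcal/mol or less is too close to call; above that, the lower reaction energy is the more negative or less positive one; gas phase and electronic energy are common to the four reaction energies; the same structures, those optimised at B3LYP-D3(BJ)/def2-SVP, are used at both levels; for both members the reaction energy is taken between the separate, relaxed molecules of the two sides, right-hand side less left-hand side.

At B3LYP/def2-SVP the acetyl member shows a reaction energy of -51.6 kcal/mol, the cyano member one of -47.7 kcal/mol; the two differ by 3.9 kcal/mol, with the acetyl member the lower.

At B3LYP-D3(BJ)/def2-SVP the reaction energy of the acetyl member is -51.8 kcal/mol and that of the cyano member -47.9 kcal/mol; the acetyl member's reaction energy is the lower of the two, by 3.9 kcal/mol.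

The cyano member's reaction energy less the acetyl member's equals the energy of an exchange on paper, in which the cyano member's reaction runs forwards and the acetyl member's backwards.

The step from B3LYP/def2-SVP to B3LYP-D3(BJ)/def2-SVP changes the reaction energy of the acetyl member by -0.2 kcal/mol and that of the cyano member by -0.2 kcal/mol: the difference stays at +3.9 kcal/mol, the same to the tenth.

For this class the count runs over 570 pairs, which draw on 412 reactions: one reaction energy shifts by 0.1 kcal/mol and a pair's difference by 0.1 kcal/mol (median sizes); in eight pairs out of ten the difference changes by 0.2 kcal/mol at most; a lower member is named at B3LYP/def2-SVP in 315 pairs; at B3LYP-D3(BJ)/def2-SVP that member stays lower in 309, gives way in none, and the call is too close in 6; that count includes this pair.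

Given a further pair from this class, carry the difference at B3LYP/def2-SVP over unchanged; eight times out of ten the difference at B3LYP-D3(BJ)/def2-SVP lies within 0.2 kcal/mol of that; the ranking is kept in 309 of 315 ranked pairs; single reaction energies are shifted no more than differences in this class: 0.1 kcal/mol against 0.1 kcal/mol in the median; agreement between the two settings is counted; the accuracy of either level is a separate matter.

In this pair the difference is the same to the tenth at both settings, within the rule's 0.2 kcal/mol; the ranking is the same both times: the acetyl member lies lower at B3LYP/def2-SVP and at B3LYP-D3(BJ)/def2-SVP.

How often such an estimate holds was counted on some computed cases of the class; for further cases it may hold less often.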